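`C[C:7](C)=[C:1]=O.Cl[C:6]#[CH:2]`

Two bonds have to be made in this step, C7-C6 and C1-C2: `C[C:7](C)=[C:1]=O.Cl[C:6]#[CH:2]>>C[C:7]1(C)[C:1](=O)[CH:2]=[C:6]1Cl`. As drawn, from left to right, this step is a [2+2] cycloaddition of a ketene with an alkyne to a cyclobutenone.

Left side, two molecules. One is dimethylketene, `C[C:7](C)=[C:1]=O`: its central carbon C1 is double-bonded to C7, and C7 bears the two methyl groups. The other is chloroacetylene, `[CH:2]#[C:6]Cl`: C6 bears the chlorine, C2 bears the hydrogen, and a triple bond joins the two. Right side, one molecule, `CC1(C)C(=O)C=C1Cl`, with a four-membered ring and a ketone in that ring.

New bonds: C7-C6 forms between the dimethyl carbon of the ketene and the chlorine-bearing carbon of the alkyne, and C1-C2 forms between the central ketene carbon and the hydrogen-bearing alkyne carbon. The drawing pairs the ends this way round: the chlorine-bearing carbon ends up bonded to the dimethyl carbon, and the hydrogen-bearing carbon to the carbonyl carbon. No atom leaves, and no bond is lost outright. C7-C1 drops to a single bond. C2-C6, drawn triple on the left, is drawn double on the right.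

The two reaction energies told here are taken between the separate, relaxed molecules of the two sides, as the product side's energy less the reactant side's; energies, geometries and harmonic frequencies alike come from B3LYP-D3(BJ)/def2-SVP, gas phase; the class is one in which two molecules become one; each species counts as an ideal gas at 1 atm, 298.15 K. This step has an electronic reaction energy of -55.1 kcal/mol; in free energy it stands at -40.0 kcal/mol: a correction of +15.1 kcal/mol. +12.6 kcal/mol is the entropy term by itself: two freely moving molecules have become one, which trades translation and rotation for vibration; beside the entropy term stands +2.5 kcal/mol of zero-point energy and thermal enthalpy. For the 22,021 computed steps of whatever class in which two molecules become one, the largest with 28 non-hydrogen atoms, the corrections have their median at +18.1 kcal/mol; +16.1 kcal/mol to +19.7 kcal/mol holds four in five; where no class is known, add 18.1 kcal/mol to the electronic reaction energy and keep a margin of 2.0 kcal/mol. That margin comes from the classes counted, most of them cycloadditions, and does not hold for every class: many steps that join two molecules add only about 15 kcal/mol. For the 76 steps counted in this class alone the correction has a median of +15.9 kcal/mol and spans +15.0 kcal/mol to +17.3 kcal/mol in four cases of five; this step's own correction lies inside that range. The class's rule gives a further step's reaction energy in free energy as its electronic reaction energy plus 15.9 kcal/mol, give or take 1.4 kcal/mol, that range's farthest reach from its median; neither margin says how accurate a reaction energy is at this level: each measures the spread of the correction. Here the rule by the count of molecules yields -37.0 kcal/mol and the calculation -40.0 kcal/mol: a gap of 3.0 kcal/mol, outside that rule's margin of 2.0 kcal/mol. With the class's median instead, -55.1 kcal/mol plus 15.9 kcal/mol makes -39.2 kcal/mol, 0.8 kcal/mol away from the computed -40.0 kcal/mol, inside the class's margin of 1.4 kcal/mol; on this step the class's rule is the closer of the two.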